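`CO[C:10]1=[CH:7][C@@:1]2(C)[CH:4]=[CH:11][C@@H:3]1[C:8](=O)[O:5]2`

What has to be known before anything else is where these molecules differ, and the answer is one place: the group on C10. Four groups are tried there: methoxy, methylthio, hydroxymethyl and trifluoromethyl. A claim of that kind deserves checking against the drawings, and the methoxy member comes as a whole reaction: `CO[C:10]1=[CH:7][C@@:1]2(C)[CH:4]=[CH:11][C@@H:3]1[C:8](=O)[O:5]2>>CO[c:10]1[cH:3][cH:11][cH:4][c:1](C)[cH:7]1.O=[C:8]=[O:5]`. The other three reactants are `CSC1=C[C@]2(C)C=C[C@H]1C(=O)O2`, `C[C@]12C=C[C@H](C(=O)O1)C(CO)=C2` and `C[C@@]12C=C[C@@H](C(=O)O1)C(C(F)(F)F)=C2`.

What does the skeleton look like? The drawn reactant holds a six-membered carbon ring. Going round it, C10 is double-bonded to C7, C7 is joined to C1, C1 is joined to C4, C4 is double-bonded to C11, C11 is joined to C3, and C3 closes back on C10. C1 also bears a methyl group. A bridge of two atoms links C1 and C3: C3 bears the carbonyl carbon C8, C8 bears O5, and O5 is bonded to C1.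

Which bonds must change? Two bonds break, C3-C8 and C1-O5, and the bridge leaves as carbon dioxide, `O=[C:8]=[O:5]`. In that departing molecule O5-C8 rises to a double bond. The six-membered ring stays behind as a benzene ring, in the methoxy member `CO[c:10]1[cH:3][cH:11][cH:4][c:1](C)[cH:7]1`, with C7 standing between the carbon that bears the methyl group and the carbon that bears the varied group. All four members share this change.

Where, then, does the varied group sit relative to the reacting atoms? C10 is bonded directly to C3, the carbon that gives up C8. C7 stands between C10 and C1, the carbon that gives up O5. The group therefore sits on neither of the bonds that break, yet its carbon is a neighbour of one of their atoms.

Can the members be sorted from the drawings alone? The atom that ties the group to C10 gives a first sorting. It is oxygen in the methoxy member and sulfur in the methylthio member, and in both cases that atom carries a methyl group. It is carbon in the hydroxymethyl and trifluoromethyl members, and these two differ in what that carbon bears: an oxygen and two hydrogens in one, three fluorines in the other. A drawing gives no energy, though. Do those pairs stay together in the barriers, or does the sorting by attached atom tell us nothing?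

An energy means something only once its terms are fixed: the level here is ωB97M-V/def2-TZVP//B3LYP-D3(BJ)/def2-SVP in the gas phase and the kind of energy electronic energy, save where another is named; a barrier is measured from the minimum at the reactant end of the path. Computed, the four stand in rising order of the barrier in electronic energy above the minimum at the reactant end of the path at ωB97M-V/def2-TZVP//B3LYP-D3(BJ)/def2-SVP in the gas phase: the methylthio member, 14.8 kcal/mol, and the methoxy member, 15.2 kcal/mol, and the hydroxymethyl member, 15.8 kcal/mol, about the same; the trifluoromethyl member, 18.1 kcal/mol. The four barriers cover a range of 3.3 kcal/mol between the lowest and the highest value of the barrier in electronic energy above the minimum at the reactant end of the path at ωB97M-V/def2-TZVP//B3LYP-D3(BJ)/def2-SVP in the gas phase in the series.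

A barrier alone says nothing about what moves with it, and each candidate has to be examined by itself. The reaction energy comes next: what separates each reactant from its benzene ring and carbon dioxide? In the calculation the members run in rising order of the reaction energy in electronic energy between the minima at the two ends of the path at ωB97M-V/def2-TZVP//B3LYP-D3(BJ)/def2-SVP in the gas phase: the trifluoromethyl member, -45.7 kcal/mol, and the methylthio member, -45.2 kcal/mol, and the hydroxymethyl member, -44.8 kcal/mol, about the same; the methoxy member, -42.7 kcal/mol.

The saddle point itself is the next thing to examine, and the terms for it need fixing as well: by bond order is meant the Wiberg bond order in the IAO basis, by charge the IAO charge, at B3LYP-D3(BJ)/def2-SVP. Where on the path does that point stand? The transition state is early in all four members.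

Which distance deserves a look? C3 is bonded to C10, and of the two bonds that break, C3-C8 is the one with an atom right beside the varied group. What length does it have at the saddle point? The optimised structures line up in rising order of the length of C3-C8 at the transition state: the methylthio member, 1.67 Å, and the hydroxymethyl member, 1.68 Å, and the methoxy member, 1.70 Å, about the same; the trifluoromethyl member, 1.74 Å.

A length is one measure, and a sceptic wants a second one for the same bond. How much of its change in bond order has it made by then? For this bond the members stand in rising order of the share of its change in bond order that C3-C8 has made at the transition state: the methylthio member, 19%, and the hydroxymethyl member, 20%, and the methoxy member, 21%, about the same; the trifluoromethyl member, 27%.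

And what of C1-O5, the other bond that breaks? C1-O5 stands at 51% of its change in bond order at the transition state of the methoxy member, and C1-O5 stands at 49% of its change in bond order at the transition state of the methylthio member. For the remaining pair, C1-O5 stands at 48% of its change in bond order at the transition state of the hydroxymethyl member, and C1-O5 stands at 51% of its change in bond order at the transition state of the trifluoromethyl member.

Which of the two bonds has come further in each member? At the transition state of the methoxy member, C1-O5 is further along than C3-C8, and at the transition state of the methylthio member, C1-O5 is further along than C3-C8. The carbon-bound pair can be put to the same test: at the transition state of the hydroxymethyl member, C1-O5 is further along than C3-C8, and C1-O5 is further along than C3-C8 at the transition state of the trifluoromethyl member.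

One quantity remains to be asked about, the charge on the atom that leaves C1. Does O5 carry the same charge whichever group stands on C10? The saddle points of the pair bound through oxygen and sulfur show O5 with a charge of -0.44 e at the transition state of the methoxy member and O5 with a charge of -0.43 e at the transition state of the methylthio member. Beside them stand O5 with a charge of -0.42 e at the transition state of the hydroxymethyl member and O5 with a charge of -0.41 e at the transition state of the trifluoromethyl member.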